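What bonds change between the labelled atoms in `CCC(=O)[N-:8][N+:2](C)=[CH2:4].CC[C:3]#[CH:5]>>CCC(=O)[N:8]1[N:2](C)[CH2:4][C:3](CC)=[CH:5]1`, and what sits at each reacting atom?

The step drawn here, read from left to right, is a 1,3-dipolar cycloaddition of an azomethine imine to an alkyne.

C4-C3 and N8-C5 are the two bonds that have to be made, and the drawing breaks none: C4-N2 drops to a single bond, and C3-C5, the triple bond of the alkyne, becomes a double bond. The azomethine imine `[CH2:4]=[N+:2](C)[N-:8]C(=O)CC` is neutral overall, with a negative formal charge on N8 and a positive formal charge on N2. N8 carries a propanoyl group through its carbonyl carbon. N2 carries a methyl group and is double-bonded to C4, a methylene end with two hydrogens. The alkyne `[CH:5]#[C:3]CC` is terminal: C5 bears one hydrogen, and C3 bears an ethyl group. In the product `CCC(=O)[N:8]1[CH:5]=[C:3](CC)[CH2:4][N:2]1C` both formal charges are gone, and a five-membered ring contains N8, N2, C4, C3 and C5.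

All barriers rest on electronic energies from B3LYP-D3(BJ)/def2-SVP; a barrier is counted from the separated molecules; the geometries are those optimised in the gas phase, and a solvent model enters by single-point energies on them.

This step's barrier stands at 12.1 kcal/mol in a conductor-like polarizable continuum model of acetonitrile and at 11.6 kcal/mol in the SMD (solvation model based on density) continuum model of acetonitrile, and the shift is -0.5 kcal/mol.

Among the steps counted for the class, 207 in all, the shift of the barrier has -0.7 kcal/mol as its median and -1.3 kcal/mol to -0.3 kcal/mol as the span of eight in ten; this step belongs to those counted and lies within that span.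

For a further step that belongs to this class, take 0.7 kcal/mol off the value in the conductor-like model of acetonitrile, and the result estimates that step's barrier in the SMD model of acetonitrile, plus or minus 0.6 kcal/mol (so far does the span reach from its median); the margin takes up the spread of the shift: how near a continuum model comes to a real solvent is another matter; more than half of the median shift is margin here (0.6 kcal/mol of 0.7 kcal/mol): the direction carries to a further step, the size much less so.

Carried out on this step, the rule gives 12.1 kcal/mol less 0.7 kcal/mol, that is 11.4 kcal/mol, and the calculation in the SMD model of acetonitrile has 11.6 kcal/mol, so that 0.2 kcal/mol lies between the two, inside the margin; the barrier in the conductor-like model of acetonitrile, left as it is, lies 0.5 kcal/mol from the value computed in the SMD model of acetonitrile.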